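Let us put on the board what the forecaster could see, and what stayed hidden. Visible were the two drawn molecules, the list of bonds that change, and the method to be used. Hidden was every number of the calculation. The reaction as drawn is `C=[C:8]=[CH2:7].N[CH2:1][CH2:6]O>>C=[CH:8][CH3:7].N/[CH:1]=[CH:6]\O`. To fix names, partner A is `N[CH2:1][CH2:6]O`, which bears C1, H1, H6 and C6, and partner B is `C=[C:8]=[CH2:7]`, which bears C7 and C8.

We read the drawing together. C1 carries the amino group and H1. C6 carries the hydroxyl group and H6. On the other molecule C8 is the middle carbon and C7 an end carbon. H1-C1 breaks and H6-C6 breaks. C8-H1 forms and C7-H6 forms. The reacting atoms close a ring of six atoms at the transition state.

Now the reasoning from the structures alone. The forecaster reasoned that both hydrogens would travel in one cyclic motion. It reasoned that the lone pairs of the amino and hydroxyl groups would weaken the neighbouring bonds to hydrogen, and that they would steady the double bond growing between C1 and C6. The forecaster thought the middle carbon of the cumulated system would take up a hydrogen willingly. The forecaster also argued that two bonds to hydrogen would have to stretch at once while the receiving carbons change their hybridisation, so the barrier was expected to stay considerable even with this help. The forecaster judged the step to be exothermic, but it reasoned that the bonds made and the bonds broken are of like kind. For each travelling hydrogen the old bond should then be somewhat stretched and the new bond should be the longer of the two, a transition state that the forecaster pictured as central.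

We turn to the optimised saddle point and begin with H1, the hydrogen that leaves the carbon next to nitrogen. At the start of its journey we find H1-C1 measuring 1.10 Å at the reactant end of the path. At the top of the path the structure has H1-C1 measuring 1.28 Å at the transition state. On this old bond, the forecast of 1.35 Å for H1-C1 was 0.07 Å too long, which counts as a hit. The same hydrogen is reaching for the middle carbon, and there the geometry shows C8-H1 measuring 1.47 Å. The forecast of 1.45 Å for C8-H1 was 0.02 Å too short, which counts as a hit. For the other hydrogen, H6, the saddle point has H6-C6 measuring 1.37 Å and C7-H6 measuring 1.37 Å.

Lengths are one ruler, and bond orders are another. A word on definitions for the board: bond orders are Wiberg bond orders in the IAO basis and charges are IAO charges, at B3LYP-D3(BJ)/def2-SVP. On the side of H1, H1-C1 has covered 39% of the way to its product bond order at the transition state, and C8-H1 has covered 38% of the way to its product bond order. On the side of H6, H6-C6 has covered 51% of the way to its product bond order, and C7-H6 has covered 50% of the way to its product bond order. Over the whole set, the four forming and breaking bonds have made 45% of their change in bond order on average. Where does that place the saddle point along the path? The blind forecast that the transition state would be central holds: this is a central transition state.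

What remains is the height of the climb. Our convention for the energies: barriers are counted from the separated molecules; unless something else is named they are given in electronic energy, in the gas phase, at M06-2X/def2-TZVP//B3LYP-D3(BJ)/def2-SVP. How is the cost split between the two molecules? The 42.1 kcal/mol of electronic energy to distort partner A, the 19.6 kcal/mol of electronic energy to distort partner B and the electronic interaction energy of -21.6 kcal/mol between them add up to the barrier of 40.1 kcal/mol in electronic energy above the separated molecules at B3LYP-D3(BJ)/def2-SVP in the gas phase. For the climb itself we arrive at a barrier of 51.1 kcal/mol in electronic energy above the separated molecules at M06-2X/def2-TZVP//B3LYP-D3(BJ)/def2-SVP in the gas phase. Set against that value, the blind forecast of 36.0 kcal/mol for the barrier in electronic energy above the separated molecules at M06-2X/def2-TZVP//B3LYP-D3(BJ)/def2-SVP in the gas phase was 15.1 kcal/mol too low.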